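`CC[N:4]=[N+:6]=[N-:9].N#C[C:1]#[C:7]C#N>>CC[n:4]1[n:6][n:9][c:7](C#N)[c:1]1C#N`

`C[Si](C)(C)C[N:4]=[N+:6]=[N-:9].N#C[C:1]#[C:7]C#N>>C[Si](C)(C)C[n:4]1[n:6][n:9][c:7](C#N)[c:1]1C#N`

As drawn, from left to right, either reaction is a 1,3-dipolar cycloaddition of an azide to an alkyne.

The ethyl member and the (trimethylsilyl)methyl member have the same alkyne, dicyanoacetylene, in which C1 and C7 are joined by a triple bond and each of these two carbons carries a cyano group. They also have the same three-nitrogen chain of the azide, N4, N6 and N9, drawn with a formal positive charge on N6 and a formal negative charge on N9. In each reaction two bonds form: N4-C1 and N9-C7. No bond breaks as drawn. C1-C7, a triple bond in the alkyne, becomes a ring bond of the product.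

The one group that is changed sits on N4, an atom that gains a new bond. In the ethyl member N4 carries an ethyl group. In the (trimethylsilyl)methyl member it carries a methylene carbon bonded to a silicon atom that bears three methyl groups.

Each product is a triazole, a five-membered ring of three nitrogens and two carbons. Its ring runs N4, N6, N9, C7, C1 and back to N4. The changed group remains on N4, and the two cyano groups remain on C7 and C1.

A gap is called only where it is larger than 1.0 kcal/mol; the numbers compared are electronic energies in the gas phase; each structure is the one optimised at B3LYP-D3(BJ)/def2-SVP, whatever the level of its energy; for either member a barrier is the height above the separated molecules. The barriers at B3LYP-D3(BJ)/def2-SVP are 9.6 kcal/mol for the ethyl member and 8.1 kcal/mol for the (trimethylsilyl)methyl member; the (trimethylsilyl)methyl member's is the lower by 1.5 kcal/mol. For the ethyl member the barrier at ωB97M-V/def2-TZVP is 13.2 kcal/mol, for the (trimethylsilyl)methyl member it is 12.4 kcal/mol, a gap of 0.8 kcal/mol: too close to call. From B3LYP-D3(BJ)/def2-SVP to ωB97M-V/def2-TZVP the ethyl member's barrier moves by +3.6 kcal/mol and the (trimethylsilyl)methyl member's by +4.3 kcal/mol: the gap (the (trimethylsilyl)methyl member's barrier less the ethyl member's) goes from -1.5 kcal/mol to -0.8 kcal/mol and so moves by 0.7 kcal/mol. Among 697 counted pairs that 504 reactions of the class form, 6.0 kcal/mol is the median size of a barrier's move and 0.3 kcal/mol that of a gap's; eight of ten gaps move by 0.7 kcal/mol or less; of the 370 pairs with a called gap at B3LYP-D3(BJ)/def2-SVP the order is the same at ωB97M-V/def2-TZVP for 315, the other way round for 1 and too close to call for 54; this pair is among those counted. Where a further pair of the class comes in, take the gap at B3LYP-D3(BJ)/def2-SVP as the estimate of the gap at ωB97M-V/def2-TZVP, usually to within 0.7 kcal/mol; a barrier by itself moves by 6.0 kcal/mol in the median, at least twice as far as a gap (0.3 kcal/mol); the 0.7 kcal/mol comes from the spread of the gaps' moves and says nothing of the error of either level. Worked on this pair: a move of 0.7 kcal/mol, within the allowance of 0.7 kcal/mol; the pair's order, called at B3LYP-D3(BJ)/def2-SVP, comes too close to call at ωB97M-V/def2-TZVP.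

How often such an estimate holds was counted on some computed cases of the class; for further cases it may hold less often.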